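For the step `c12c(c3COc4cc(OC)ccc4-c3o2)[c:5]c(c2OC(C=Cc12)(C)C)OC[CH:4]=[CH2:7]>>c12oc3-c4ccc(cc4OCc3c1[c:5]1[C@@H:4](COc1c1OC(C)(C)C=Cc21)[CH2:7])OC`, how long is the forming bond at the saddle point, and how large is the barrier?

In the reactant, C5 is the aryl carbon that carries the radical. One ring neighbour of C5 bears the oxygen of the allyloxy group, and the other is a carbon of the fused furan. The inner alkene carbon C4 sits on the methylene of the allyloxy group, and C7 is the terminal alkene carbon. C4-C5 forms as the new bond, and C7-C4 drops to a single bond. In the product, C7 is a methylene radical carbon on C4. The drawing shows an attack of an aryl radical on an allyl group that closes a five-membered ring.

The forecaster reasoned that aryl radicals add to unactivated alkenes with a small intrinsic barrier. It thought the short tether of oxygen and methylene would let the alkene reach C5 readily. The free-energy barrier should be somewhat above the electronic one because rotations in the tether would be frozen at the transition state. Because the step should be early and strongly exothermic, the forecaster expected the forming C4-C5 bond to stay long at the saddle point. It reasoned that the short tether would pull the atoms somewhat closer than in an intermolecular addition.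

The optimised transition state has C4-C5 of length 2.30 Å at the transition state and a C7-C4 distance of 1.35 Å in the transition structure, set beside a C7-C4 separation of 1.32 Å at the path's reactant end. The blind guess of 2.30 Å for C4-C5 in the transition structure was right to the printed digit. The product has C4-C5 measuring 1.52 Å at the product end of the path and a C7-C4 distance of 1.48 Å at the path's end.

Now the energy. Gas-phase free energy (low modes after Grimme, 298 K, 1 atm) is meant, measured from the minimum at the start of the path. Both geometries and energies were computed with OrbMol v2 (a neural network potential). This step has a barrier that comes to 2.5 kcal/mol. The blind forecast of 6.5 kcal/mol for the barrier came out 4.0 kcal/mol too high. Next comes a -33.3 kcal/mol reaction energy from start to end of the path. The path was followed from a single initial conformer. The potential approximates ωB97M-V/def2-TZVPD.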